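`C[Si](C)(C)C[C:5](=[CH2:3])[CH2:6][O:7][C:4](C)=[S:1]`

Two groups sit on the reacting atoms as drawn. C4, the thiocarbonyl carbon, bears a methyl group, and C5, the middle carbon of the allyl unit, bears a trimethylsilylmethyl group. C3 and C6 each carry two hydrogens, and O7 links C4 to C6. The step as drawn runs `C[Si](C)(C)C[C:5](=[CH2:3])[CH2:6][O:7][C:4](C)=[S:1]>>C[Si](C)(C)C[C:5]([CH2:3][S:1][C:4](C)=[O:7])=[CH2:6]`. As drawn, from left to right, this step is a concerted [3,3] rearrangement of an O-allylic thiono compound to the S-allylic thiolo compound. S1-C3 forms and O7-C6 breaks. C5-C3 drops to a single bond and C6-C5 rises to a double bond, while S1-C4 drops to a single bond and C4-O7 rises to a double bond. At the transition state the reacting atoms form a ring of six atoms, a chair.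

How high is the climb, and how much energy does the step release? The forecaster reasoned that trading a weak carbon-sulfur double bond for a strong carbon-oxygen double bond should make the step clearly exothermic. It reasoned that exchanging a carbon-oxygen single bond for a carbon-sulfur single bond would temper this slightly. The forecaster expected the larger and softer sulfur to lengthen the forming bond and loosen the transition state; that should lower the barrier. The forecaster thought that the trimethylsilylmethyl group would impose little penalty in the chair. It reasoned that the silicon would give mild electronic stabilization and lower the barrier a little.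

For the numbers, unless something else is named, an energy here is an electronic energy at ωB97M-V/def2-TZVP on geometries from B3LYP-D3(BJ)/def2-SVP in the gas phase, and a barrier is counted from the reactant at its lowest located minimum. The calculation finds a barrier in electronic energy above the reactant at its lowest located minimum at ωB97M-V/def2-TZVP//B3LYP-D3(BJ)/def2-SVP in the gas phase that comes to 35.5 kcal/mol. The blind forecast of 27.0 kcal/mol for the barrier in electronic energy above the reactant at its lowest located minimum at ωB97M-V/def2-TZVP//B3LYP-D3(BJ)/def2-SVP in the gas phase was 8.5 kcal/mol too low.

This electronic barrier is the starting point for the other kinds of energy. Vibration at zero point comes first, with a barrier in electronic energy with zero-point energy above the reactant at its lowest located minimum at ωB97M-V/def2-TZVP//B3LYP-D3(BJ)/def2-SVP in the gas phase that comes to 33.9 kcal/mol. The enthalpy of activation is the heat content of the saddle point counted from that of the reactant at constant pressure. The step shows a barrier in enthalpy above the reactant at its lowest located minimum at ωB97M-V/def2-TZVP//B3LYP-D3(BJ)/def2-SVP in the gas phase that comes to 33.7 kcal/mol. Free energy is the next kind, and the step has a barrier in free energy (harmonic, 1 atm) above the reactant at its lowest located minimum at ωB97M-V/def2-TZVP//B3LYP-D3(BJ)/def2-SVP in the gas phase that comes to 35.2 kcal/mol. The treatment of the low modes enters with a barrier in free energy (low modes after Grimme, 1 atm) above the reactant at its lowest located minimum at ωB97M-V/def2-TZVP//B3LYP-D3(BJ)/def2-SVP in the gas phase that comes to 34.6 kcal/mol. The standard state enters with a barrier in free energy (low modes after Grimme, 1 M) above the reactant at its lowest located minimum at ωB97M-V/def2-TZVP//B3LYP-D3(BJ)/def2-SVP in the gas phase that comes to 34.6 kcal/mol.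

The level of theory can be varied on the same structures. With the saddle point and the minima on both sides kept as optimised at B3LYP-D3(BJ)/def2-SVP, the barrier in electronic energy above the reactant at its lowest located minimum in the gas phase comes to 28.5 kcal/mol at B3LYP-D3(BJ)/def2-SVP, 36.7 kcal/mol at M06-2X/6-31G(d), 34.8 kcal/mol at ωB97X-D/6-311+G(d,p), 36.0 kcal/mol at ωB97X-D/def2-TZVP and 35.5 kcal/mol at ωB97M-V/def2-TZVP.

The path ends at the thiolo compound `C=C(CSC(C)=O)C[Si](C)(C)C`. The step has a reaction energy in electronic energy between the minima at the two ends of the path at ωB97M-V/def2-TZVP//B3LYP-D3(BJ)/def2-SVP in the gas phase that comes to -17.8 kcal/mol. The calculation also holds a reaction energy in electronic energy between the separate, relaxed molecules of the two sides at ωB97M-V/def2-TZVP//B3LYP-D3(BJ)/def2-SVP in the gas phase that comes to -13.9 kcal/mol. The blind forecast of -15.0 kcal/mol for the reaction energy in electronic energy between the separate, relaxed molecules of the two sides at ωB97M-V/def2-TZVP//B3LYP-D3(BJ)/def2-SVP in the gas phase was 1.1 kcal/mol too low, which counts as a hit.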